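The reaction `N[C:5](=[N:1][CH:6]=O)[NH2:9]>>N[C:5]#[N:1].O=[CH:6][NH2:9]` starts from a single molecule, formylguanidine: C5 carries two amino groups, one of them N9 with its two hydrogens, and is doubly bonded to N1, and N1 is singly bonded to C6, the carbon of a formyl group with its oxygen and one hydrogen. This step is classed by the bonds that change in it: a carbon-nitrogen bond forms, two carbon-nitrogen bonds break and a carbon-nitrogen double bond becomes a triple bond; the other members are steps that start from one molecule, taken from a public data set and computed anew, that share this pattern. The class takes in which changing bonds share an atom and leaves out all else in a structure; in size the members go up to 9 non-hydrogen atoms. N1 bears no hydrogen and is the link between the two carbons of the reactant. C5 has three nitrogen neighbours and no hydrogen, and the unlabelled amino group on it is the one nitrogen of the molecule outside the reacting atoms. C6 has a single nitrogen neighbour, N1. The new bond N9-C6 forms between the amino nitrogen and the formyl carbon, two atoms that the reactant links only through C5 and N1. C6-N1 breaks and C5-N9 breaks, and the one molecule becomes two. C5-N1 rises to a triple bond. At the saddle point C5, N1, C6 and N9 form a ring of four atoms. The products are cyanamide, in which C5 now bears the triple bond to N1 and N1 has no other neighbour, and formamide, in which C6 now bears N9 as its nitrogen neighbour. In this class one molecule passes through the saddle point; its barriers here are measured from the minimum at the reactant end of the path, at B3LYP-D3(BJ)/def2-SVP, on that level's own geometries and harmonic frequencies, the gas ideal at 1 atm, 298.15 K. From electronic to Gibbs free energy a barrier adds three changes: zero-point energy, thermal enthalpy, and entropy times minus the temperature. This step has an electronic barrier of 77.7 kcal/mol; in free energy it stands at 75.7 kcal/mol: a correction of -2.0 kcal/mol. 36 steps of the class are counted: their median correction is -1.9 kcal/mol, and four of five run from -2.9 kcal/mol to -1.0 kcal/mol; this step's correction lies inside that range. With 1.9 kcal/mol taken off, the electronic barrier met the barrier in free energy within 1.0 kcal/mol in at least four of five counted steps; the same serves for a further step of the class. For this step the median correction gives 75.8 kcal/mol, the computed barrier 75.7 kcal/mol: a gap of 0.1 kcal/mol, inside the margin.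

How often such an estimate holds was counted on some computed cases of the class; for further cases it may hold less often.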